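Faced with `C[C:10]1=[CH:6][C@@H:9]2[C:2](=O)[O:3][C@H:8]1[C:1](Br)=[CH:4]2>>C[c:10]1[cH:6][cH:9][cH:4][c:1](Br)[cH:8]1.O=[C:2]=[O:3]`, the forecaster thought first of a bridge leaving as carbon dioxide and a six-membered ring becoming benzene. As drawn, from left to right, this step is a retro-Diels-Alder loss of carbon dioxide from the bicyclic adduct of a 2-pyrone and an alkyne.

What can be read from the drawing alone? C9 and C8 are the bridgeheads of the bicycle. C9 carries the carbonyl carbon C2, C8 carries the ring oxygen O3, and C2 and O3 are joined to each other in the lactone bridge. The six-membered ring runs through C10, C6, C9, C4, C1 and C8, with a methyl group on C10 and a bromine on C1. Two bonds must break, C9-C2 and C8-O3.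

What would pull the step forward, and how soon would the saddle point come? The forecaster reasoned that gaining a benzene ring and releasing carbon dioxide would pull strongly, and it concluded that the transition state should be early. Which bond should give way more readily? The forecaster judged the carbon-oxygen bond to be the weaker and more polar of the two. O3 should carry negative charge as that bond stretches, and C8 should stabilise positive character. The forecaster argued that the bicyclic frame would force both bonds to stretch together, and that the carbon-oxygen bond would run a little ahead. From this the forecaster guessed a distance for each bond at the transition state. The forecaster expected the methyl group and the bromine to alter the barrier only slightly, and it guessed a single figure for that barrier.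

Each of these claims needs a number to test it. Is there one passage or several? The calculation locates a saddle point with a single imaginary frequency of 605i cm-1, and the path runs in one stage.

How far has the carbon-carbon bond stretched there? The optimised structures take us from C9-C2 at 1.55 Å at the reactant end of the path to C9-C2 at 1.76 Å at the transition state. The forecast of 2.25 Å for C9-C2 came out 0.49 Å too long.

The carbon-oxygen bond deserves the same question. Its path runs from C8-O3 at 1.46 Å at the reactant end of the path to C8-O3 at 1.92 Å at the transition state. For that distance, the forecast of 2.05 Å for C8-O3 came out 0.13 Å too long, which counts as a hit.

A distance alone leaves open how much bonding remains, so a second measure has to be defined. Charges are IAO charges and bond orders are Wiberg bond orders in the IAO basis, at B3LYP-D3(BJ)/def2-SVP. The bond order of C9-C2 at the transition state, 0.64, is larger than that of C8-O3, 0.45.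

What has the ring done meanwhile? In the drawing, C6-C10 and C4-C1 are its two double bonds, and the other four ring bonds are single. The two double bonds stand at a bond order of 1.67 for C6-C10 at the transition state and a bond order of 1.66 for C4-C1. Around C9 the ring has a bond order of 1.10 for C9-C6 and a bond order of 1.10 for C9-C4. Around C8 it has a bond order of 1.14 for C10-C8 and a bond order of 1.16 for C8-C1. In the departing fragment stands a bond order of 1.40 for O3-C2.

How much of the journey do the breaking bonds have behind them? C9-C2 has made 30% of its change in bond order, and C8-O3 has made 50% of its change in bond order. The two breaking bonds have made 40% of their change in bond order on average, with a synchronicity of 0.75 at the transition state. The blind forecast that the transition state would be early holds: this is an early transition state.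

Only the energies remain to be asked for. Unless something else is named, an energy here is an electronic energy at M06-2X/def2-TZVP on geometries from B3LYP-D3(BJ)/def2-SVP in the gas phase, and a barrier is counted from the reactant at its lowest located minimum. Between the two sides of the arrow stands a reaction energy of -46.1 kcal/mol in electronic energy between the separate, relaxed molecules of the two sides at M06-2X/def2-TZVP//B3LYP-D3(BJ)/def2-SVP in the gas phase. The climb to the saddle point comes out as a barrier of 21.4 kcal/mol in electronic energy above the reactant at its lowest located minimum at M06-2X/def2-TZVP//B3LYP-D3(BJ)/def2-SVP in the gas phase. The blind forecast of 27.0 kcal/mol for the barrier in electronic energy above the reactant at its lowest located minimum at M06-2X/def2-TZVP//B3LYP-D3(BJ)/def2-SVP in the gas phase came out 5.6 kcal/mol too high.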